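`FC(F)(F)[C:9]1=[C:6](C(F)(F)F)[C@@H:2]2O[C@H:7]1[CH:3]=[CH:5]2>>FC(F)(F)[C:9]#[C:6]C(F)(F)F.o1[cH:2][cH:5][cH:3][cH:7]1`

`FC(F)(F)[C:9]1=[C:6](C(F)(F)F)[C@@:2]2(c3ccncc3)O[C@@H:7]1[CH:3]=[CH:5]2>>FC(F)(F)[C:9]#[C:6]C(F)(F)F.c1cc(-[c:2]2o[cH:7][cH:3][cH:5]2)ccn1`

Read from left to right, both reactions drawn here are of one class: each is a retro-Diels-Alder loss of an alkyne from a 7-oxanorbornadiene to a furan.

Both the hydrogen member and the 4-pyridyl member start from the same bicyclic skeleton: a six-membered carbocycle in which one oxygen atom bridges two opposite ring carbons. These bridgehead carbons are C2 and C7. C2 is bonded to C5 and C6, and C7 is bonded to C3 and C9. The carbocycle holds two double bonds. C9-C6 carries a trifluoromethyl group on each of its carbons, and C5-C3 carries a hydrogen on each of its carbons. C7 bears a hydrogen in both members. In both reactions, two bonds break, C2-C6 and C7-C9, and no bond forms between atoms that were unbonded. The C9-C6 unit leaves the skeleton, and C9-C6 rises to a triple bond. In the part that remains, C2-C5 and C3-C7 each rise to a double bond, and C5-C3 drops to a single bond. The bridging oxygen stays bonded to C2 and C7. The one group that is changed sits on C2, an atom that loses a bond in the reaction: the hydrogen member has a hydrogen there, and the 4-pyridyl member has a 4-pyridyl ring. Both members release the same alkyne, which has a trifluoromethyl group at each end. The hydrogen member also gives furan, and the 4-pyridyl member gives a furan bearing the 4-pyridyl ring on C2.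

All barriers here are electronic energies in the gas phase; either member's barrier starts from the reactant at its lowest located minimum; both levels use one set of geometries, optimised at B3LYP-D3(BJ)/def2-SVP; a gap is called only where it is larger than 1.0 kcal/mol.

The barriers at B3LYP/def2-SVP are 32.1 kcal/mol for the hydrogen member and 28.2 kcal/mol for the 4-pyridyl member; the gap is 3.9 kcal/mol, and the lower barrier is the 4-pyridyl member's.

The hydrogen member comes to a barrier of 32.3 kcal/mol at B3LYP-D3(BJ)/def2-SVP, the 4-pyridyl member to one of 28.8 kcal/mol, a gap of 3.5 kcal/mol with the 4-pyridyl member as the lower.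

The change from B3LYP/def2-SVP to B3LYP-D3(BJ)/def2-SVP moves the hydrogen member's barrier by +0.2 kcal/mol and the 4-pyridyl member's by +0.6 kcal/mol; the gap between the two, counted as the 4-pyridyl member's barrier less the hydrogen member's, changes from -3.9 kcal/mol to -3.5 kcal/mol, by 0.4 kcal/mol.

With 202 pairs of 157 reactions of this class counted, barriers move by 0.4 kcal/mol in the median, gaps by 0.2 kcal/mol, each taken without its sign; in eight of ten pairs the gap moves by 0.4 kcal/mol at most; the order that is called at B3LYP/def2-SVP, in 92 pairs, stands at B3LYP-D3(BJ)/def2-SVP in 88, is turned round in none and is too close to call in 4; the count takes in this pair too.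

With a further pair of the class in view, the estimate of the gap at B3LYP-D3(BJ)/def2-SVP is the gap at B3LYP/def2-SVP, to within 0.4 kcal/mol in eight cases of ten; the barriers themselves move at least twice as far: 0.4 kcal/mol in the median against 0.2 kcal/mol; what is counted is what the change of level does to a pair's gap, not the error of either level.

For this pair the gap's move is 0.4 kcal/mol: within the 0.4 kcal/mol that covers eight cases of ten; the 4-pyridyl member has the lower barrier at B3LYP/def2-SVP and at B3LYP-D3(BJ)/def2-SVP alike: the order holds.

How often such an estimate holds was counted on some computed cases of the class; for further cases it may hold less often.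

On the same geometries the more reliable ωB97M-V/def2-TZVP gives barriers of 37.9 kcal/mol for the hydrogen member and 35.9 kcal/mol for the 4-pyridyl member.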